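`O[C@@H:3]([CH2:5][CH:8]=[CH2:4])[CH:1]=[CH2:2]`

Two changes at single bonds define this step: C4-C2 forms and C5-C3 breaks. In the reactant `O[C@@H:3]([CH2:5][CH:8]=[CH2:4])[CH:1]=[CH2:2]`, the carbinol carbon C3 carries the hydroxyl group, the vinyl group made of C1 and C2, and the allyl chain that runs through C5 and C8 to the terminal methylene C4. Joining the two alkene termini C2 and C4 while C3 and C5 part gives `O/[CH:3]=[CH:1]\[CH2:2][CH2:4][CH:8]=[CH2:5]`, an enol in which the hydroxyl group now stands on a double bond. The drawn structures show the rest of the reorganisation. C3-C1 rises to a double bond, and so does C8-C5. C1-C2 drops to a single bond, and so does C4-C8. All six carbon atoms take part, and at the saddle point the reacting atoms form a ring of six atoms in a boat shape.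

The saddle point and the minima on both sides were optimised at B3LYP-D3(BJ)/def2-SVP; each of the other levels discussed below is a single point on those structures. What remains open is of a numerical kind. How high is the barrier of this rearrangement, and by how much does the number depend on the level at which it is quoted? Is the reaction energy touched in the same measure?

For what follows, the level is B3LYP-D3(BJ)/def2-SVP in the gas phase and the energies are given in electronic energy, unless something else is named; a barrier is counted from the reactant at its lowest located minimum.

The shifts are taken with the second basis set for the geometry's own method as the starting case. Here, in electronic energy in the gas phase, the change from B3LYP-D3(BJ)/def2-SVP to B3LYP-D3(BJ)/def2-TZVP//B3LYP-D3(BJ)/def2-SVP moves the barrier, counted from the reactant at its lowest located minimum, by 0.7 kcal/mol, which counts as about the same. For the next level considered, in electronic energy in the gas phase, the change from B3LYP-D3(BJ)/def2-SVP to M06-2X/def2-TZVP//B3LYP-D3(BJ)/def2-SVP raises the barrier, counted from the reactant at its lowest located minimum, by 6.3 kcal/mol. Two levels remain, which share a method and differ in basis set. With the one, in electronic energy in the gas phase, the change from B3LYP-D3(BJ)/def2-SVP to ωB97M-V/def2-SVP//B3LYP-D3(BJ)/def2-SVP raises the barrier, counted from the reactant at its lowest located minimum, by 9.4 kcal/mol. With the other, in electronic energy in the gas phase, the change from B3LYP-D3(BJ)/def2-SVP to ωB97M-V/def2-TZVP//B3LYP-D3(BJ)/def2-SVP raises the barrier, counted from the reactant at its lowest located minimum, by 8.4 kcal/mol.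

As for the barriers themselves, with the saddle point and the minima on both sides kept as optimised at B3LYP-D3(BJ)/def2-SVP, the barrier in electronic energy above the reactant at its lowest located minimum in the gas phase comes to 39.2 kcal/mol at B3LYP-D3(BJ)/def2-SVP, 38.5 kcal/mol at B3LYP-D3(BJ)/def2-TZVP, 45.5 kcal/mol at M06-2X/def2-TZVP, 48.6 kcal/mol at ωB97M-V/def2-SVP and 47.6 kcal/mol at ωB97M-V/def2-TZVP.

The reaction energies of the enol-forming step are given in the same order of levels. The calculation finds a reaction energy in electronic energy between the separate, relaxed molecules of the two sides at B3LYP-D3(BJ)/def2-SVP in the gas phase that comes to -4.4 kcal/mol. Then comes a reaction energy in electronic energy between the separate, relaxed molecules of the two sides at B3LYP-D3(BJ)/def2-TZVP//B3LYP-D3(BJ)/def2-SVP in the gas phase that comes to -3.7 kcal/mol. The third entry is a reaction energy in electronic energy between the separate, relaxed molecules of the two sides at M06-2X/def2-TZVP//B3LYP-D3(BJ)/def2-SVP in the gas phase that comes to -3.0 kcal/mol. The fourth level yields a reaction energy in electronic energy between the separate, relaxed molecules of the two sides at ωB97M-V/def2-SVP//B3LYP-D3(BJ)/def2-SVP in the gas phase that comes to -3.5 kcal/mol. The series closes with a reaction energy in electronic energy between the separate, relaxed molecules of the two sides at ωB97M-V/def2-TZVP//B3LYP-D3(BJ)/def2-SVP in the gas phase that comes to -2.8 kcal/mol.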